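What has to be known about `O=C(Nc1cc(c(cc1)F)C(F)(F)F)NC1([C:6](=O)[O-:4])CCC1.C[CH2:8][Br:1]>>[C:6](C1(NC(Nc2cc(C(F)(F)F)c(F)cc2)=O)CCC1)([O:4][CH2:8]C)=O.[Br-:1]` before anything can be said of it? The forecaster thought of the charge on the carboxylate. It reasoned that the negative charge would pass from a compact carboxylate to a bromide ion. It expected the step to run clearly downhill, with bromide able to hold charge well and an ester forming.

How hard should the step be? The forecaster assumed that charge shared over two oxygens would make the carboxylate a weaker nucleophile than an alkoxide. It pictured the urea group holding the carboxylate through internal contacts. An electron-poor aryl ring should strengthen those contacts, and they should tame the oxygen. The forecaster thought that these contacts would have to persist in part or distort at the saddle point. The methyl group on C8 should add to the barrier. The forecaster judged that the quaternary cyclobutane carbon would have little direct effect.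

And what should the transition state look like? The forecaster reasoned that a downhill step should give a somewhat early transition state. It also reasoned that a weak nucleophile would keep it from being extremely early. C8-Br1 should be stretched beyond its reactant length. O4-C8 should stand clearly beyond its final length in the ester.

Before any number comes in, what sort of step is this, and what sort of calculation speaks to it?

What happens here is an SN2 attack on an alkyl halide by a carboxylate.

The source of coordinates and energies is OrbMol v2 (a neural network potential).

The measure is gas-phase free energy (1 atm, 298 K, Grimme's treatment of low modes), from the complex of both partners, unless said otherwise.

How high is the climb? The calculation arrives at a barrier of 18.8 kcal/mol. The blind guess of 20.0 kcal/mol for the barrier turned out 1.2 kcal/mol too high. The path was followed from a single starting conformer.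

How far have the bonds changed at the saddle point? GFN2-xTB provided the Wiberg bond orders and the charges. The saddle point carries a bond order of 0.31 for O4-C8 in the transition structure, a bond order of 0.52 for C8-Br1 and a bond order of 1.36 for C6-O4.

What, then, of the distances? The bond to bromine comes up for inspection here. The reactants have C8-Br1 measuring 1.98 Å at the path's start, and the saddle point has a C8-Br1 separation of 2.49 Å at the saddle point. The forecast of 2.37 Å for C8-Br1 proved 0.12 Å too short.

Then comes the new bond to oxygen. The ester in the product shows an O4-C8 length of 1.44 Å at the product end of the path, and the saddle point shows O4-C8 at 2.03 Å in the transition state. The guess of 2.02 Å for O4-C8 ended up 0.01 Å too short. The potential stands in for ωB97M-V/def2-TZVPD.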